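`COC(=O)Oc1cc[c:3]([O:5]/[C:9](C(F)(F)F)=[N:1]/C)cc1>>COC(=O)Oc1cc[c:3]([N:1](C)[C:9](C(F)(F)F)=[O:5])cc1`

`C/[N:1]=[C:9](\C(F)(F)F)[O:5][c:3]1ccc([N+](=O)[O-])cc1>>C[N:1]([C:9](C(F)(F)F)=[O:5])[c:3]1ccc([N+](=O)[O-])cc1`

Each of the two reactions drawn here, read from left to right, is a Chapman rearrangement.

The single change between the two structures is one group on the benzene ring: the methoxycarbonyloxy member carries a methyl carbonate there, joined to the ring through an oxygen, and the nitro member carries a nitro group, joined to the ring through its nitrogen. Everything else is common to both. Each reactant is an aryl imidate. Its central carbon, C9, holds a trifluoromethyl group, a single bond to O5 and a double bond to N1, and N1 carries a methyl group. O5 links C9 to C3 of the ring.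

The same bonds change in both reactions. The C3-N1 bond forms and the C3-O5 bond breaks, so the aryl ring ends up on nitrogen. O5-C9 rises to a double bond and C9-N1 drops to a single bond.

Where the changed group sits: on the ring carbon opposite C3, para to it, with two ring carbons between them along either side of the ring. It stands on no atom that gains or loses a bond, and on no neighbour of such an atom.

The products are tertiary amides. N1 carries the methyl group, the aryl ring and C9, and C9 is the carbonyl carbon of a trifluoroacetyl group, double-bonded to O5.

Either member's barrier starts from the reactant at its lowest located minimum; each structure is the one optimised in the gas phase, with the solvent model added by a single-point calculation; the numbers compared are electronic energies at B3LYP-D3(BJ)/def2-SVP; which barrier is the lower is said only for gaps over 1.0 kcal/mol.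

In the gas phase the calculation gives 44.2 kcal/mol for the methoxycarbonyloxy member and 40.5 kcal/mol for the nitro member; the gap is 3.7 kcal/mol, and the lower barrier is the nitro member's.

In a conductor-like polarizable continuum model of toluene one finds a barrier of 42.9 kcal/mol for the methoxycarbonyloxy member and of 38.4 kcal/mol for the nitro member: the two lie 4.5 kcal/mol apart, and the nitro member has the lower barrier.

The barriers move by -1.3 kcal/mol for the methoxycarbonyloxy member and by -2.1 kcal/mol for the nitro member between the gas phase and the conductor-like model of toluene; the gap, the nitro member's barrier less the methoxycarbonyloxy member's, goes from -3.7 kcal/mol to -4.5 kcal/mol: a move of 0.8 kcal/mol.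

Over 178 counted pairs, made of 132 reactions of this class, barriers move by 1.1 kcal/mol in the median, gaps by 0.4 kcal/mol, each taken without its sign; in eight of ten pairs the gap moves by 0.8 kcal/mol at most; where the gap is called in the gas phase, in 99 pairs, the order holds in the conductor-like model of toluene in 85, turns in none and is too close to call in 14; this pair is among those counted.

For a further pair of this class, what the gap is in the gas phase serves as the estimate in the conductor-like model of toluene, and eight of ten stay within 0.8 kcal/mol of that; the barriers themselves move at least twice as far: 1.1 kcal/mol in the median against 0.4 kcal/mol; these numbers leave aside how near the continuum model comes to the truth.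

Worked on this pair: a move of 0.8 kcal/mol, within the allowance of 0.8 kcal/mol; the nitro member has the lower barrier in the gas phase and in the conductor-like model of toluene alike: the order holds.

How often such an estimate holds was counted on some computed cases of the class; for further cases it may hold less often.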